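On the ring of `C[C@@:2]1([CH:5]=O)[CH:9]=[CH:3][CH:4]=[C:7]1C1CCCC1>>C[C:2]1=[CH:9][CH:3]=[CH:4][C@:7]1(C1CCCC1)[CH:5]=O`, C2 carries a methyl group and a formyl group, and its neighbour C7 carries a cyclopentyl group. The ring is a cyclopentadiene, five carbons around with two double bonds as drawn. C2 is the one ring carbon with no double bond: it is tied to four carbons, namely the methyl carbon, the formyl carbon C5, and the ring carbons C7 and C9. C7 is a double-bond carbon, joined to C4, C2 and the cyclopentyl ring, and it has no hydrogen. C9, C3 and C4 each hold one hydrogen and run in that order from C2 round to C7.

Now look across the arrow. The formyl group has left C2 and stands on C7, while the methyl group stays on C2 and the cyclopentyl group stays on C7. C5-C7 forms and C5-C2 breaks, so the formyl carbon C5 trades C2 for the neighbouring ring atom C7. C7 ends up with four carbon neighbours and C2 with three, so the double bonds in the ring must be redrawn. C2-C9 rises to a double bond and C4-C3 rises to a double bond, while C3-C9 drops to a single bond and C7-C4 drops to a single bond. The product is again a cyclopentadiene ring, and the methyl-bearing carbon C2 is now a double-bond carbon. No atom is added or lost, so reactant and product are isomers. What does it cost to carry the formyl group from C2 to C7?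

Energies are electronic, at B3LYP-D3(BJ)/def2-SVP; the barrier is counted from the minimum at the reactant end of the path; each number in a solvent rests on single points at the gas-phase geometries and is set against the gas phase; 0.5 kcal/mol or less counts as about the same. For this formyl shift the calculation finds a barrier of 12.6 kcal/mol in the gas phase. In the conductor-like model acetonitrile raises the barrier by 0.6 kcal/mol and toluene raises it by 0.3 kcal/mol: the second counts as about the same as in the gas phase. In SMD acetonitrile raises the barrier by 0.7 kcal/mol and toluene raises it by 0.4 kcal/mol: the second counts as about the same as in the gas phase. The conductor-like model and SMD lie within 0.5 kcal/mol of each other in the barrier, for each solvent. The charges are IAO charges. The labelled atoms are, as drawn, the ring carbons C2, C9, C3, C4 and C7 and the formyl carbon C5, and the bonds that change at them are C5-C7, which forms, C5-C2, which breaks, and the ring bonds C2-C9, C4-C3, C7-C4 and C3-C9, which change between single and double. The labelled atoms bear about as much charge, whatever its sign, at the transition state as at the reactant end of the path. In every 100 steps computed alike whose labelled atoms bear about as much charge, signs aside, at the transition state, acetonitrile in the conductor-like model lowers the barrier in 46, raises it in 18 and leaves it about the same in 36: this step belongs to the 18 with the higher barrier; in SMD acetonitrile raises this step's barrier.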